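The forecaster could see the drawn structures and the bonds that change, and it could see no number of the calculation. You see what it saw: `c12c(cccc1)[C@@H]1C[C@]3([N:4](CC#C)CCC[CH2:6][Br:9])C[C@H]2C[C@](C1)(C3)C>>C1[C@@H]2c3c([C@@H]4C[C@@]1(C)C[C@](C4)([N+:4]1(CCC[CH2:6]1)CC#C)C2)cccc3.[Br-:9]`. The drawing shows a ring closure in which an amine expels bromide from its own chain. Read the drawing with me. In the reactant N4 carries three groups: a three-carbon arm ending in a triple bond, a cage carbon, and a chain of four carbons whose terminal carbon, C6, bears Br9. What must change? N4-C6 forms and C6-Br9 breaks. In the product N4 bears a positive charge, the cation holds a five-membered ring, and bromide stands apart as an anion.

What would a reader of these structures say about the barrier? The forecaster reasoned that a neutral reactant would become a separated cation and anion in the gas phase, and it thought this separation should be costly. What would lower the barrier? The forecaster thought bromide a good leaving group, and it thought C6 an open primary carbon. It also judged the tertiary amine rich in electrons. What would raise it? The forecaster expected the cage carbon on N4 to obstruct the approach to C6. It also reasoned that the four-carbon tether would keep N4, C6 and Br9 off a straight line. The forecaster inferred a barrier from both lists of features.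

And the look of the transition state? The forecaster reasoned that costly charge separation would place it late in the breaking of C6-Br9. It expected a stretched C6-Br9, with bromide taking on negative charge. It expected N4-C6 to be fairly short, and it thought the cage on N4 would keep that bond from getting any shorter.

Now to the calculation. OrbMol v2 (a neural network potential) yielded the geometries and energies. Gas-phase free energy (298 K, 1 atm, low modes treated after Grimme) is meant, counted from the reactant-side minimum. How high is the barrier? The step comes out with a barrier of 28.5 kcal/mol. The blind guess of 25.0 kcal/mol for the barrier turned out 3.5 kcal/mol too low. For the step as a whole, the calculation gives a 10.2 kcal/mol reaction energy, from the first minimum to the last, with the products together as an ion pair. The path started from one starting conformer.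

What does the saddle point look like? GFN2-xTB provided the Wiberg bond orders. The optimised structure shows N4-C6 with a bond order of 0.39 in the transition state and C6-Br9 with a bond order of 0.48.

Take the new bond. In the product you find N4-C6 of length 1.54 Å at the path's end. The saddle point has N4-C6 at 1.99 Å at the transition state. The forecast of 2.03 Å for N4-C6 proved 0.04 Å too long.

Now the bond to bromine. The reactant has C6-Br9 at 1.96 Å at the start of the path, and the saddle point has C6-Br9 at 2.58 Å at the transition state. The guess of 2.58 Å for C6-Br9 came out right to the printed digit. The potential was trained to match ωB97M-V with def2-TZVPD. The reaction energy is uphill only because nothing solvates the ions in the gas phase: in a polar solvent such a ring closure runs downhill, to the ammonium salt.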